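Read `C[C@H:5]([C:2](=O)O)/[CH:9]=[CH:6]\N>>C[C@H:5]1[C@H:6](N)[C@@H:9]1[C:2](=O)O` for the bonds at stake: C5-C6, C2-C9 and C5-C2. In this step two carbon-carbon bonds form, a carbon-carbon bond breaks and a carbon-carbon double bond becomes a single bond; the steps of its class, steps that start from one molecule, taken from a public data set and computed anew, all share this pattern of bonds between the same elements. Membership goes by the changing bonds and by which of them share an atom, not by what else the molecule bears; the largest member has 10 non-hydrogen atoms.

The reactant is an open carbon chain, and its two ends of interest are a carboxylic acid group and an amino group. C5 is a stereocentre and carries a methyl group, one hydrogen, the carboxylic acid group through C2, and the alkene carbon C9. C9 carries one hydrogen and is double-bonded to C6, which carries one hydrogen and the amino group. As drawn, C5 and the amino group stand cis on the double bond. C5-C6 forms, C2-C9 forms, C5-C2 breaks, and C9-C6 drops to a single bond. At the saddle point, C5, C2, C9 and C6 make up a ring of four atoms. The product is an isomer of the reactant, a cyclopropane with C5, C6 and C9 as its three-membered ring. C5 now bears the methyl group and one hydrogen, C6 the amino group and one hydrogen, and C9 the carboxylic acid group and one hydrogen.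

B3LYP-D3(BJ)/def2-SVP, gas phase, for energies, geometries and harmonic frequencies alike; in this class one molecule passes through the saddle point, and both barriers count from the minimum at the reactant end of the path. The zero-point energy is the vibrational energy left at absolute zero; the saddle point's share less the starting point's is added to the electronic barrier. This step's barrier is 71.6 kcal/mol in electronic energy and 68.8 kcal/mol with zero-point energy: a correction of -2.8 kcal/mol. -2.0 kcal/mol is the median correction over 257 of the class's steps, and -3.1 kcal/mol to -1.3 kcal/mol holds four in five of them; the step told here lies inside that range. Taking 2.0 kcal/mol off the electronic barrier of each of these steps gave the one with zero-point energy to within 1.1 kcal/mol in at least four cases in five: the margin to keep. On this step the rule predicts 69.6 kcal/mol, the calculation finds 68.8 kcal/mol, 0.8 kcal/mol away, inside the margin.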